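What did the forecaster have in hand? It had the drawn step, with its changing bonds, its level and its medium: `c1coc([C@@H:8]([CH:4]=[CH2:9])[S:5][C:6]#[N:1])c1>>c1coc(/[CH:8]=[CH:4]/[CH2:9][N:1]=[C:6]=[S:5])c1`. Every number of the calculation stayed hidden from it. The step drawn here, read from left to right, is a [3,3]-sigmatropic rearrangement of an allylic cyanate or thiocyanate to an isocyanate or isothiocyanate.

Read the left side atom by atom. C8 carries the furan ring, S5 and the vinyl arm made of C4 and C9; S5 is bonded to C6, and C6 is triple-bonded to N1. On the right side the furan ring still stands on C8, N1 sits on C9, and C6 stands between N1 and S5 with a double bond to each. So S5-C8 breaks and N1-C9 forms. C4-C9 drops to a single bond, C8-C4 rises to a double bond, C6-S5 rises to a double bond, and N1-C6 drops from a triple to a double bond.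

Where could an estimate come from with drawings alone? The forecaster reasoned that the furan ring would spread the positive charge building on C8 as S5-C8 lengthened. It reasoned that the new C8-C4 double bond would also come into conjugation with that ring. Both effects should lower the barrier, and the forecaster concluded that they should let bond breaking run ahead of bond making. S5-C8 should be stretched beyond a normal single bond at the transition state, while N1-C9 should still be short of its final length. The forecaster judged that progress weighted across both bonds and the shift of the double bond would put the transition state in the middle of the path.

What has to be known next is whether such a saddle point exists. The calculation locates one with a single imaginary frequency of 168i cm-1. How far apart do the atoms of the breaking bond move? The path opens with an S5-C8 distance of 1.93 Å at the reactant end of the path, and next comes an S5-C8 distance of 2.74 Å at the transition state. The forecast of 2.50 Å for S5-C8 is 0.24 Å shorter than the calculated value.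

And the bond that closes? The product end is plain, with an N1-C9 distance of 1.43 Å at the product end of the path. Between the ends lies an N1-C9 distance of 2.30 Å at the transition state. The forecast of 2.10 Å for N1-C9 is 0.20 Å shorter than the calculated value.

How high must the molecule climb, and what does it get back? Those questions need terms of reference: unless the sentence names something else, read every energy as free energy (low modes after Grimme, 1 M) at ωB97M-V/def2-TZVP on geometries from B3LYP-D3(BJ)/def2-SVP in the gas phase and every barrier as measured from the reactant at its lowest located minimum. For the step as a whole, the calculation has a reaction energy of -8.4 kcal/mol at ωB97M-V/def2-TZVP//B3LYP-D3(BJ)/def2-SVP in the gas phase, in free energy (low modes after Grimme, 1 M), between the reactant and the product, each at its lowest located minimum. Does the barrier depend on the functional chosen? Keeping the structures of the saddle point and of the minima on both sides as B3LYP-D3(BJ)/def2-SVP gave them, the barrier in free energy (low modes after Grimme, 1 M) above the reactant at its lowest located minimum in the gas phase is 9.5 kcal/mol at B3LYP-D3(BJ)/def2-SVP, 18.1 kcal/mol at M06-2X/6-31G(d), 14.0 kcal/mol at PBE0-D3(BJ)/def2-TZVP, 18.5 kcal/mol at ωB97X-D/def2-SVP and 20.8 kcal/mol at ωB97M-V/def2-TZVP. The blind forecast of 20.0 kcal/mol for the barrier in free energy (low modes after Grimme, 1 M) above the reactant at its lowest located minimum at ωB97M-V/def2-TZVP//B3LYP-D3(BJ)/def2-SVP in the gas phase lies 0.8 kcal/mol under the calculated value and counts as a hit.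

Next come the bonds themselves: bond orders are Wiberg bond orders in the IAO basis and charges are IAO charges, at B3LYP-D3(BJ)/def2-SVP. The sulfur arm shows a bond order of 1.49 for C6-S5 at the transition state and a bond order of 2.44 for N1-C6. The carbon arm shows a bond order of 1.39 for C8-C4 and a bond order of 1.53 for C4-C9.

Does charge move onto the departing sulfur? S5 carries 0.20 e on S5 at the reactant end of the path and then -0.07 e on S5 at the transition state. N1 carries -0.23 e on N1 at the reactant end of the path and then -0.31 e on N1 at the transition state.

Which bond carries the motion of the imaginary mode? N1-C9 makes up 76% of the stretching of the two forming and breaking bonds in the imaginary mode, and S5-C8 makes up 24% of the stretching of the two forming and breaking bonds in the imaginary mode.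

How far have the two reacting bonds come? The forming one shows a bond order of 0.21 for N1-C9 at the transition state, and the breaking one shows a bond order of 0.24 for S5-C8. N1-C9 has made 21% of its change in bond order, and S5-C8 has made 72% of its change in bond order. On average the two forming and breaking bonds stand at 47% of their change in bond order. The blind forecast that the transition state would be central holds: the transition state is central.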